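`C[C:5](Cl)=[CH2:8].Fc1cc(F)cc([C:4](=[O:1])[O:7][OH:3])c1>>C[C@:5]1(Cl)[CH2:8][O:3]1.Fc1cc(F)cc([C:4]([OH:1])=[O:7])c1`

`C[C:5](C(F)(F)F)=[CH2:8].Fc1cc(F)cc([C:4](=[O:1])[O:7][OH:3])c1>>C[C@:5]1(C(F)(F)F)[CH2:8][O:3]1.Fc1cc(F)cc([C:4]([OH:1])=[O:7])c1`

As drawn, from left to right, either reaction is an epoxidation of an alkene by a peracid (the Prilezhaev reaction).

One group separates the two structures: the chlorine atom on C5 of the chloro member is replaced by a trifluoromethyl group in the trifluoromethyl member. This group sits directly on C5, an atom that gains a bond to oxygen in the reaction. In each alkene, C5 also carries a methyl group and is doubly bonded to C8, a methylene end. The oxidant in both members is a peroxy acid built on a benzene ring with two fluorine atoms, each meta to the ring carbon that bears C4. C4 has a double bond to O1 and a single bond to O7; O7 is bonded to O3, and O3 bears H3. In both reactions, C8-O3 and C5-O3 form, while O3-O7 breaks. O3-H3 breaks and H3-O1 forms. C8-C5 drops to a single bond, C4-O1 drops to a single bond, and O7-C4 rises to a double bond. Each epoxide product has a three-membered ring of two carbons and one oxygen. In that ring, C5 carries the methyl group and either the chlorine atom or the trifluoromethyl group. The second product in both members is a difluorobenzoic acid, with the former H3 on O1 and O7 as its carbonyl oxygen.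

One set of geometries, from B3LYP-D3(BJ)/def2-SVP, serves both levels; either member's barrier starts from the separated molecules; at 1.0 kcal/mol or less a gap counts as too close to call; the barriers are given in electronic energy, in the gas phase. For the chloro member the barrier at M06-2X/def2-TZVP is 27.5 kcal/mol, for the trifluoromethyl member it is 29.2 kcal/mol: the two lie 1.7 kcal/mol apart, and the chloro member has the lower barrier. At ωB97M-V/def2-TZVP the barrier is 23.8 kcal/mol for the chloro member and 24.8 kcal/mol for the trifluoromethyl member; with 1.0 kcal/mol between the two, the barriers are too close to call. With the change of level the chloro member's barrier moves by -3.7 kcal/mol and the trifluoromethyl member's by -4.4 kcal/mol; the trifluoromethyl member's barrier less the chloro member's makes a gap of +1.7 kcal/mol before the change and of +1.0 kcal/mol after, a move of 0.7 kcal/mol. Taking the counted pairs of the class together, 570 pairs of 412 reactions, the same change of level moves a barrier by 4.1 kcal/mol in the median and a pair's gap by 0.2 kcal/mol, sizes without sign; eight of ten gaps move by 0.5 kcal/mol or less; 443 of the pairs have a gap that is called at M06-2X/def2-TZVP: at ωB97M-V/def2-TZVP the order is kept in 422 of these, turned round in none and too close to call in 21; this pair is among those counted. Should a further pair of this class come up, the estimate of the gap at ωB97M-V/def2-TZVP is the gap at M06-2X/def2-TZVP, to within 0.5 kcal/mol in eight cases of ten; the barriers themselves move at least twice as far: 4.1 kcal/mol in the median against 0.2 kcal/mol; the 0.5 kcal/mol comes from the spread of the gaps' moves and says nothing of the error of either level. Worked on this pair: a move of 0.7 kcal/mol, beyond the allowance of 0.5 kcal/mol; the pair's order, called at M06-2X/def2-TZVP, comes too close to call at ωB97M-V/def2-TZVP.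

How often such an estimate holds was counted on some computed cases of the class; for further cases it may hold less often.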